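The bonds to be made and broken can be read from the labelled drawing: `Fc1ccc([C:2]#[N+:4][CH2-:6])cc1.C[C@@H](Cl)[CH:3]=[O:7]>>C[C@@H](Cl)[C@H:3]1[C:2](c2ccc(F)cc2)=[N:4][CH2:6][O:7]1`. As drawn, from left to right, this step is a 1,3-dipolar cycloaddition of a nitrile ylide to a carbonyl group. Two bonds have to be made, C2-C3 and C6-O7, and no pair of bonded atoms comes apart. The left side holds two molecules. One is the nitrile ylide, a chain of three atoms: C2, N4 and C6. C2 carries a benzene ring with a fluorine para to it, and a triple bond ties C2 to N4. N4 bears the formal plus charge. C6 is a methylene end with two hydrogens and the formal minus charge. The other molecule is an aldehyde of three carbons. Its carbonyl carbon, C3, carries one hydrogen and is double-bonded to O7. Next to C3 stands a carbon bearing chlorine, hydrogen and a methyl group, drawn with a defined configuration. The right side is one molecule, built on a five-membered ring of C3, C2, N4, C6 and O7. The new bond C2-C3 joins the aryl-bearing carbon of the ylide to the carbonyl carbon. The new bond C6-O7 joins the methylene end to the carbonyl oxygen. C3-O7 drops to a single bond inside the ring. C2 and N4 are now joined by a double bond. The product carries no formal charges. C3 now holds hydrogen, O7, C2 and the chlorine-bearing carbon, and the drawing gives this new stereocentre a defined configuration. Electronic energies in the gas phase are used throughout; reaction energies are differences between the separate, relaxed molecules of the two sides; the geometries come from B3LYP-D3(BJ)/def2-SVP and stay the same at both levels. This step's reaction energy is -59.3 kcal/mol at B3LYP-D3(BJ)/def2-SVP and -54.2 kcal/mol at B3LYP-D3(BJ)/def2-TZVP: a shift of +5.1 kcal/mol. Over 51 counted steps of this class, the shift has a median of +4.8 kcal/mol, eight of ten from +3.8 kcal/mol to +7.0 kcal/mol; this step, one of those counted, lies inside that span. On a further step of the class, its reaction energy at B3LYP-D3(BJ)/def2-SVP plus 4.8 kcal/mol stands for the one at B3LYP-D3(BJ)/def2-TZVP, with a margin of 2.2 kcal/mol (how far that span reaches from its median); it is the shift's spread that the margin measures: how near either level comes to the true value is another matter. Applied to this step, the rule turns -59.3 kcal/mol into -54.5 kcal/mol (plus 4.8 kcal/mol), against -54.2 kcal/mol at B3LYP-D3(BJ)/def2-TZVP; the difference, 0.3 kcal/mol, is inside the margin. On the same geometries the more reliable ωB97M-V/def2-TZVP gives this step a reaction energy of -65.0 kcal/mol.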